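In `c1cc(/[CH:3]=[CH:9]/[CH2:5][SiH3:2])co1>>c1cc([C@@H:3]([SiH3:2])[CH:9]=[CH2:5])co1`, Si2-C3 forms and Si2-C5 breaks. As drawn, from left to right, this step is a 1,3-silyl shift of an allylsilane. The reactant is a chain of three carbons with a furan ring at one end and a silyl group at the other. C3 carries the ring and one hydrogen. C9 carries one hydrogen and stands between C3 and C5. C5 is a methylene carbon, and it bears the silyl group through Si2. The double bond of the chain lies between C3 and C9 and is drawn trans, with the ring on C3 and the carbon C5 on C9 at opposite sides of it. Si2 carries three hydrogens, and C5 is its one bond to carbon. The furan is a five-membered ring with one oxygen, and the chain is attached at a ring carbon separated from that oxygen by one further ring carbon. Every bond of the ring stays as drawn, and the ring stands outside the list of changing bonds. C9 stands in the middle of the chain on both sides of the arrow. C5-C9 rises to a double bond, and C9-C3 drops to a single bond. The product has a new terminal vinyl group, made of C9 and C5, with C5 now a methylene end free of silicon. C3 now bears the furan ring, Si2, C9 and one hydrogen, and it is drawn as a stereocentre of one configuration. On geometries from B3LYP-D3(BJ)/def2-SVP throughout: electronic energies in the gas phase, with barriers from the reactant at its lowest located minimum. At B3LYP-D3(BJ)/def2-SVP this step's barrier is 50.1 kcal/mol, at B3LYP-D3(BJ)/def2-TZVP 49.0 kcal/mol: a move by -1.1 kcal/mol. That move has a median of -1.3 kcal/mol in its class (138 steps computed alike) and runs from -1.6 kcal/mol to -0.9 kcal/mol in eight of ten: this step lies inside that span. A next step of this class computed alike: its barrier at B3LYP-D3(BJ)/def2-SVP plus the class's median, give or take 0.4 kcal/mol, is what to expect at B3LYP-D3(BJ)/def2-TZVP: it held in eight of ten or more of these steps. For this step the sum is 48.8 kcal/mol and the barrier at B3LYP-D3(BJ)/def2-TZVP 49.0 kcal/mol: 0.2 kcal/mol apart, within the allowance; with nothing added the two barriers lie 1.1 kcal/mol apart; this step is one of the 138 steps counted.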